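In `C[CH2:4][C:3](C)(C)[NH:1][CH2:6]O` the nitrogen N1 links two carbon atoms. C3 is quaternary: it bears two methyl groups, the nitrogen, and an ethyl group whose methylene carbon is C4. On the other side of N1 stands C6, a carbon that carries a hydroxyl group and the hydrogen H6. The whole step is `C[CH2:4][C:3](C)(C)[NH:1][CH2:6]O>>C[C-:3](C)/[NH+:1]=[CH:6]\O.C[CH3:4]`. Read from the drawn structures, C3-C4 breaks, C6-H6 breaks, and C4-H6 forms, so the ethyl group leaves C3 and takes up the hydrogen of C6 to give ethane, `CC`. What remains is `C[C-:3](C)/[NH+:1]=[CH:6]\O`, drawn with a negative formal charge on C3, a positive formal charge on N1, and a double bond between N1 and C6. Two single bonds are given up and one is made in the same step, and the product is drawn with separated charges. How high is the saddle point of such a step, and where does the product end of the path lie? For the numbers that answer this, energies are given in electronic energy at B3LYP-D3(BJ)/def2-SVP in the gas phase, unless something else is named, and a barrier is counted from the minimum at the reactant end of the path. The saddle point and the minima on both sides of it were optimised at B3LYP-D3(BJ)/def2-SVP, and every other level is a single point on those structures. For the climb the calculation finds a 76.3 kcal/mol barrier in electronic energy above the minimum at the reactant end of the path at B3LYP-D3(BJ)/def2-SVP in the gas phase. The product end of the path is described by a reaction energy in electronic energy between the minima at the two ends of the path at B3LYP-D3(BJ)/def2-SVP in the gas phase that comes to 45.6 kcal/mol. What does the dispersion term contribute here? Left out, it leaves a 76.3 kcal/mol barrier in electronic energy above the minimum at the reactant end of the path at B3LYP/def2-SVP//B3LYP-D3(BJ)/def2-SVP in the gas phase, and at B3LYP-D3(BJ)/def2-SVP, in electronic energy, the D3(BJ) dispersion term moves the barrier, counted from the minimum at the reactant end of the path, by 0.1 kcal/mol, which counts as about the same. The matching single points on the two minima yield a reaction energy in electronic energy between the minima at the two ends of the path at B3LYP/def2-SVP//B3LYP-D3(BJ)/def2-SVP in the gas phase that comes to 43.2 kcal/mol. What does the remaining level make of the same structures? Here the computed value is an 87.0 kcal/mol barrier in electronic energy above the minimum at the reactant end of the path at M06-2X/def2-TZVP//B3LYP-D3(BJ)/def2-SVP in the gas phase. For the two ends of the path this level has a reaction energy in electronic energy between the minima at the two ends of the path at M06-2X/def2-TZVP//B3LYP-D3(BJ)/def2-SVP in the gas phase that comes to 55.2 kcal/mol. Set against the level of the geometry, going from B3LYP-D3(BJ)/def2-SVP to M06-2X/def2-TZVP//B3LYP-D3(BJ)/def2-SVP, in electronic energy in the gas phase, raises the barrier, counted from the minimum at the reactant end of the path, by 10.7 kcal/mol.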